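Picture what the forecaster had in front of it: the two drawn structures, the list of bonds that change, and the question. It had no geometry, no energy, no frequency. You are in the same position for the next few minutes, so look at the reactant, `[H]/N=[CH:3]\[C:6](C)=[CH:5]\C`, and at the product, `C[CH2:5][C:6](C)=[C:3]=N`.

What can you read off the drawing? H3 sits on C3, the carbon that carries the double bond to nitrogen. C3 is joined to C6, which bears a methyl group, and C6 is joined by a double bond to C5, which bears another methyl group. In the product the former H3 stands on C5. C3-H3 breaks and C5-H3 forms. C6-C5 drops to a single bond, and C6-C3 rises to a double bond. The double bond from C3 to nitrogen stays as drawn, so C3 ends up with a double bond on either side. The hydrogen passes from one end of a three-carbon chain to the other, and the reacting atoms H3, C3, C6 and C5 close a ring of four atoms at the transition state.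

How did the forecaster go on from there? The forecaster reasoned that a hydrogen shift across such a small ring would be disfavoured by orbital symmetry. It reasoned that the hydrogen would have to hold on to both end carbons at once, and that the pi system would be disrupted on the way. The forecaster judged that neither the nitrogen nor the methyl groups would help the migrating hydrogen. A very high barrier was therefore expected. The forecaster thought that the product would give up the conjugation of the reactant, and that this would shift the transition state toward the product side. The breaking bond was expected to be stretched somewhat beyond the forming one.

Now to the calculation, and we begin with geometry. Where does H3 start out? The optimised reactant has C3-H3 at 1.11 Å at the reactant end of the path. At the saddle point you find C3-H3 at 1.41 Å at the transition state. On this breaking bond, the forecast of 1.45 Å for C3-H3 is 0.04 Å longer than the calculated value and counts as a hit. And the other side of the hydrogen? There the structure shows C5-H3 at 1.52 Å, on the way to C5-H3 at 1.10 Å at the product end of the path. The blind forecast of 1.38 Å for C5-H3 at the transition state is 0.14 Å shorter than the calculated value and counts as a hit. But the guess that the breaking bond would be stretched beyond the forming one does not hold: C5-H3 is the longer of the two.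

What moves when the molecule crosses the saddle point? The vibrational analysis has a single imaginary frequency of 1673i cm-1, and of the stretching of the two forming and breaking bonds in the imaginary mode, C3-H3 makes up 51%.

Next you want the height of the climb, and for that you need a convention: unless something else is named, an energy here is an electronic energy at M06-2X/def2-TZVP on geometries from B3LYP-D3(BJ)/def2-SVP in the gas phase, and a barrier is counted from the minimum at the reactant end of the path. With the geometry kept the same, the barrier in electronic energy above the minimum at the reactant end of the path in the gas phase, always with the saddle point and the minima on both sides as optimised at B3LYP-D3(BJ)/def2-SVP, comes to 77.5 kcal/mol at B3LYP-D3(BJ)/def2-SVP, 80.5 kcal/mol at ωB97M-V/def2-TZVP and 81.2 kcal/mol at M06-2X/def2-TZVP. For the height of this climb, the blind forecast of 74.0 kcal/mol for the barrier in electronic energy above the minimum at the reactant end of the path at M06-2X/def2-TZVP//B3LYP-D3(BJ)/def2-SVP in the gas phase lies 7.2 kcal/mol under the calculated value. The product end of the path lies at a reaction energy of 8.2 kcal/mol in electronic energy between the minima at the two ends of the path at M06-2X/def2-TZVP//B3LYP-D3(BJ)/def2-SVP in the gas phase.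

How far have the bonds come at the top? One word on definitions: bond orders are Wiberg bond orders in the IAO basis and charges are IAO charges, at B3LYP-D3(BJ)/def2-SVP. In these terms C3-H3 has made 50% of its change in bond order at the transition state, and C5-H3 has made 45% of its change in bond order. The carbon skeleton shows a bond order of 1.50 for C6-C3 and a bond order of 1.27 for C6-C5. The two forming and breaking bonds have made 48% of their change in bond order on average. That brings you to the placement of the saddle point along the path, where the blind forecast that the transition state would be late does not hold: this is a central transition state.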